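On seeing `c1cc[c:8]([N+:1]#[C-:7])c(-c2ncco2)c1>>c1cc[c:8]([C:7]#[N:1])c(-c2ncco2)c1`, the forecaster pictured C8 bridged between N1 and C7.

As drawn, from left to right, this step is a rearrangement of an isocyanide to a nitrile.

In the reactant, C8 is a carbon of the benzene ring and carries N1, which is triply bonded to C7. N1 bears a formal positive charge and C7 a formal negative one. The ring carbon next to C8 carries an oxazole ring. In the product, C8 carries C7, and C7 is triply bonded to N1. C8-C7 forms and C8-N1 breaks.

What would the step cost? The forecaster reasoned that the triple bond would have to bend and that a bridged array would have to form with nothing to assist it. It judged that the oxazole ring should change the barrier only slightly. The forecaster inferred a barrier from that picture alone.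

Where along the path should the transition state stand? The forecaster reasoned that a nitrile should be much more stable than an isocyanide, and it thought that this would pull the transition state toward the reactant side. The forecaster argued that C8 would still have to be largely detached from N1 while only partly bonded to C7. It concluded that the transition state would be central.

How long should the two changing bonds be there? The forecaster expected C8-N1 and C8-C7 both to be long against their values in reactant and product. It pictured a nearly symmetric bridge, and it expected C8 to lean slightly toward the nitrogen it is leaving.

How high is the step in the calculation? Barriers are counted from the reactant at its lowest located minimum; unless something else is named they are given in enthalpy, in the gas phase, at B3LYP-D3(BJ)/def2-TZVP//B3LYP-D3(BJ)/def2-SVP. For the change as a whole, the calculation has a reaction energy in enthalpy between the separate, relaxed molecules of the two sides at B3LYP-D3(BJ)/def2-TZVP//B3LYP-D3(BJ)/def2-SVP in the gas phase that comes to -20.9 kcal/mol. The climb to the saddle point comes out as a 37.8 kcal/mol barrier in enthalpy above the reactant at its lowest located minimum at B3LYP-D3(BJ)/def2-TZVP//B3LYP-D3(BJ)/def2-SVP in the gas phase. The blind forecast of 38.0 kcal/mol for the barrier in enthalpy above the reactant at its lowest located minimum at B3LYP-D3(BJ)/def2-TZVP//B3LYP-D3(BJ)/def2-SVP in the gas phase came out 0.2 kcal/mol too high, which counts as a hit.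

What do the two bonds measure? The bond that breaks starts from C8-N1 measuring 1.38 Å at the reactant end of the path, and the optimised saddle point has C8-N1 measuring 1.77 Å at the transition state. The forecast of 1.85 Å for C8-N1 came out 0.08 Å too long, which counts as a hit. For the bond that forms, the path has C8-C7 measuring 1.44 Å at the product end of the path, and the saddle point has C8-C7 measuring 1.64 Å at the transition state. The forecast of 1.90 Å for C8-C7 came out 0.26 Å too long. The guess that C8 would lean toward the nitrogen does not hold: at the saddle point C8 is closer to C7 than to N1.

What moves at the saddle point? The structure there has a single imaginary frequency of 377i cm-1. Of the stretching of the two forming and breaking bonds in the imaginary mode, C8-N1 makes up 80%. Of the stretching of the two forming and breaking bonds in the imaginary mode, C8-C7 makes up 20%. As for the route from reactant to product, the path has a single stage.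

Where does the charge sit along the way? By bond order is meant the Wiberg bond order in the IAO basis, by charge the IAO charge, at B3LYP-D3(BJ)/def2-SVP. The migrating carbon carries 0.09 e on C8 at the reactant end of the path and 0.09 e on C8 at the transition state. The nitrogen has -0.10 e on N1 at the reactant end of the path and -0.18 e on N1 at the transition state. The terminal carbon has -0.06 e on C7 at the reactant end of the path and -0.06 e on C7 at the transition state.

How far have the bonds come at the saddle point? The structure has a bond order of 0.69 for C8-C7 and a bond order of 0.46 for C8-N1. C8-C7 has covered 62% of the way to its product bond order, and C8-N1 has covered 58% of the way to its product bond order. On average the two forming and breaking bonds stand at 60% of their change in bond order. The pair shows a synchronicity of 0.96 at the transition state. The blind forecast that the transition state would be central holds: the transition state is central.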